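Student: How high is the barrier when the acetyl group of `CC(=O)N(C)C1(C)CC1C` moves from nitrogen to a ring carbon, and what does the saddle point look like?

Tutor: Let us begin with somebody who had only the drawings. The forecaster pictured the acetyl group moving across while the three-membered ring opens. The forecaster reasoned that the small cyclic arrangement of the reacting centres would cost a good deal of bending. It reasoned that opening the ring should give something back, and that the nitrogen could support positive character on the ring carbon it is attached to. Giving up the amide bond was expected to be costly, so the barrier was expected to be high. The forecaster thought that the gain of a ketone and an imine should roughly balance what is given up, so the step should be near thermoneutral. The forecaster concluded that the saddle point should therefore lie about midway. The ring bond was expected to be stretched but still partly present, and the amide bond was expected to be lengthened but still partly intact.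

Now read the drawings yourself. In the labelled reactant `C[C:5](=O)[N:8](C)[C:4]1(C)C[CH:9]1C`, N8 carries a methyl group and the acetyl carbon C5, and it is attached to C4 of the cyclopropane. C4 and C9 are neighbours in that ring, and each bears a methyl group. In the product `C[C:5](=O)[CH:9](C)C/[C:4](C)=[N:8]\C` the ring is gone. C9-C5 forms, C4-C9 breaks, N8-C5 breaks, and C4-N8 rises to a double bond. At the transition state the reacting atoms C9, C4, N8 and C5 make a ring of four atoms.

Start with the ring bond. The optimised structures have C4-C9 measuring 1.52 Å at the reactant end of the path and C4-C9 measuring 2.04 Å at the transition state. On this distance, the forecast of 2.25 Å for C4-C9 is 0.21 Å longer than the calculated value. Next comes the amide bond, with N8-C5 measuring 1.38 Å at the reactant end of the path and N8-C5 measuring 1.76 Å at the transition state. The forecast of 1.90 Å for N8-C5 is 0.14 Å longer than the calculated value and counts as a hit. The new bond appears with C9-C5 measuring 2.04 Å, and it ends as C9-C5 measuring 1.54 Å at the product end of the path.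

How far has each bond come? A word on definitions is needed here: bond orders are Wiberg bond orders in the IAO basis and charges are IAO charges, at B3LYP-D3(BJ)/def2-SVP. By that measure C4-C9 stands at 72% of its change in bond order at the transition state, N8-C5 stands at 54% of its change in bond order and C9-C5 stands at 49% of its change in bond order. Over the set, the three forming and breaking bonds have made 58% of their change in bond order on average. As to where the saddle point lies along the way, the blind forecast that the transition state would be central holds: this is a central transition state.

That leaves the height you asked about. For the energies, the level is M06-2X/def2-TZVP//B3LYP-D3(BJ)/def2-SVP in the gas phase and the energies are given in electronic energy, unless something else is named; a barrier is counted from the minimum at the reactant end of the path. The calculation gives a barrier in electronic energy above the minimum at the reactant end of the path at M06-2X/def2-TZVP//B3LYP-D3(BJ)/def2-SVP in the gas phase that comes to 82.5 kcal/mol. Set against this number, the blind forecast of 45.0 kcal/mol for the barrier in electronic energy above the minimum at the reactant end of the path at M06-2X/def2-TZVP//B3LYP-D3(BJ)/def2-SVP in the gas phase lies 37.5 kcal/mol under the calculated value.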